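`C/[C:6](C1OCCO1)=[S+:5]\[O-:7].FC(F)(F)[C:8]#[CH:3]`

Five atoms form the ring in which the bonds change: C6, S5 and O7 of `C/[C:6](C1OCCO1)=[S+:5]\[O-:7]`, and C8 and C3 of the alkyne `FC(F)(F)[C:8]#[CH:3]`. The reaction of this pair is drawn as `C/[C:6](C1OCCO1)=[S+:5]\[O-:7].FC(F)(F)[C:8]#[CH:3]>>C[C@@:6]1(C2OCCO2)[S:5][O:7][CH:3]=[C:8]1C(F)(F)F`. Two bonds form, C6-C8 and O7-C3, and they close the ring. C6-S5 drops to a single bond. C8-C3 is drawn triple in the alkyne and double in the product. As drawn, S5 carries a formal positive charge and O7 a formal negative charge; in the product both atoms are neutral. C6 also bears a methyl group and a dioxolane ring, and these stay in place.

In the second member the alkyne is `OC[C:8]#[CH:3]`. One group differs: C8 carries the trifluoromethyl group in one member and the hydroxymethyl group in the other. The varied group therefore stands directly on an atom that gains a bond, and one atom away from C3, which gains the other. What does this one change do to the barrier? Which of the two new bonds differs between the two transition states, the one at C8 or the one at C3? And where does each step end?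

The barrier comes first. For the energies, what follows is electronic energy at ωB97M-V/def2-TZVP on geometries from B3LYP-D3(BJ)/def2-SVP in the gas phase, with each barrier counted from the separated molecules, wherever nothing else is named. In the calculation, going from the trifluoromethyl member to the hydroxymethyl member raises the barrier in electronic energy above the separated molecules at ωB97M-V/def2-TZVP//B3LYP-D3(BJ)/def2-SVP in the gas phase by 4.1 kcal/mol, from 19.8 kcal/mol to 23.9 kcal/mol.

Next come the transition states, one member beside the other. Bond orders are Wiberg bond orders in the IAO basis, at B3LYP-D3(BJ)/def2-SVP. The group sits on C8, and the bond to ask about now is C6-C8. In the optimised structures, C6-C8 at the transition state of the hydroxymethyl member, 2.25 Å, is shorter than that bond at the transition state of the trifluoromethyl member, 2.36 Å. How far has this bond come? Here the share of its change in bond order that C6-C8 has made at the transition state of the hydroxymethyl member, 34%, is larger than that at the transition state of the trifluoromethyl member, 28%.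

Then O7-C3, the bond at the terminal carbon of the alkyne. In these structures, O7-C3 at the transition state of the trifluoromethyl member, 2.01 Å, is shorter than that bond at the transition state of the hydroxymethyl member, 2.13 Å. As for bond order, the share of its change in bond order that O7-C3 has made at the transition state of the trifluoromethyl member, 32%, and that at the transition state of the hydroxymethyl member, 29%, are about the same.

How do the two new bonds stand against each other within the trifluoromethyl member? In the calculation, O7-C3 and C6-C8 are about equally far along at the transition state of the trifluoromethyl member. And where on the path do the two saddle points lie? The transition state is early in both members.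

The step ends in `C[C@@:6]1(C2OCCO2)[S:5][O:7][CH:3]=[C:8]1C(F)(F)F` for one member and `C[C@:6]1(C2OCCO2)[S:5][O:7][CH:3]=[C:8]1CO` for the other, each with S5 and O7 joined in the new ring. At this end of the path, the reaction energy in electronic energy between the separate, relaxed molecules of the two sides at ωB97M-V/def2-TZVP//B3LYP-D3(BJ)/def2-SVP in the gas phase for the trifluoromethyl member, -60.2 kcal/mol, is lower than that for the hydroxymethyl member, -55.9 kcal/mol.

A second pair of barriers can stand beside the pair already given: the barrier in electronic energy above the separated molecules at B3LYP-D3(BJ)/def2-SVP in the gas phase for the trifluoromethyl member, 8.7 kcal/mol, is lower than that for the hydroxymethyl member, 11.5 kcal/mol.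

Does the barrier in this pair go along with the O7-C3 distance at the transition state?

In this pair the lower barrier in electronic energy above the separated molecules at ωB97M-V/def2-TZVP//B3LYP-D3(BJ)/def2-SVP in the gas phase goes with the shorter O7-C3 distance at the transition state.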